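Which bonds have to be made and broken in `C/[N+:4]([CH2-:1])=[CH:7]/[C:8](C)=O.CO[CH:6]=[CH2:9]>>CO[C@@H:6]1[C@@H:7]([C:8](C)=O)[N:4](C)[CH2:1][CH2:9]1`? You have two new bonds to make, C7-C6 and C1-C9, and none of the bonds breaks: C6-C9 drops to a single bond.

Where do these atoms sit in the drawing? Take the two molecules one at a time. The azomethine ylide `[CH2-:1]/[N+:4](C)=[CH:7]\[C:8](C)=O` has three atoms to watch in a row. C1 is a methylene end with a formal negative charge. N4 carries a methyl group and a formal positive charge. C7 is joined to N4 by a double bond as drawn, and it holds one hydrogen and the acetyl group, whose carbonyl carbon is C8. The other molecule, `[CH2:9]=[CH:6]OC`, is methyl vinyl ether. Its double bond has C6, which bears the methoxy group, at one end and C9, a methylene end, at the other.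

So which end meets which? Read the labels across the arrow: C1 meets C9, and C7 meets C6. The carbon with the methoxy group therefore ends up bonded to the carbon with the acetyl group.

What do you get? The product `CO[C@H:6]1[CH2:9][CH2:1][N:4](C)[C@@H:7]1[C:8](C)=O` holds a five-membered ring, and you can walk around it as C6, C7, N4, C1, C9. N4 is now a neutral amine nitrogen with three single bonds, to C1, to C7 and to its methyl group. Both formal charges of the ylide are gone. C1 and C9 are two ring methylene groups, while C6 and C7 are neighbouring stereocentres.

And the saddle point between these structures? It is endo, with the acetyl carbonyl group s-cis to the ylide's N4-C7 double bond. How high is the barrier of this step?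

Each number in a solvent rests on single points at the gas-phase geometries, in electronic energy at B3LYP-D3(BJ)/def2-SVP, and is set against the gas phase; the barrier is counted from the complex of the two partners; up to 0.5 kcal/mol counts as about the same. The calculation gives this step a barrier of 7.7 kcal/mol in the gas phase. The conductor-like model raises the barrier by 1.0 kcal/mol in acetonitrile and raises it by 0.5 kcal/mol in toluene: the second counts as about the same as in the gas phase. SMD raises the barrier by 1.0 kcal/mol in acetonitrile and raises it by 0.5 kcal/mol in toluene: the second counts as about the same as in the gas phase. The conductor-like model and SMD lie within 0.5 kcal/mol of each other in the barrier, for each solvent. The charges are IAO charges. The labelled atoms are C1, N4, C7 and the carbonyl carbon C8 of the ylide, with C6 and C9 of the ether; at them C7-C6 and C1-C9 form, and C6-C9 drops to a single bond. Signs aside, the labelled atoms bear 0.17 e less charge at the transition state than at the reactant end of the path. Of every 100 steps computed alike whose labelled atoms bear over 0.10 e less charge, signs aside, at the transition state, acetonitrile in the conductor-like model lowers the barrier in 31, leaves it about the same in 36 and raises it in 33: this step is one of the 33 with the higher barrier; in SMD acetonitrile raises this step's barrier.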